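Which groups sit on or next to the reacting atoms of this step? The structures as drawn are `O=[N+]([O-])c1ccc([C:3]#[N+:6][O-:9])cc1.COC(=O)[C:5]#[C:1]C(F)(F)F>>COC(=O)[c:5]1[c:3](-c2ccc([N+](=O)[O-])cc2)[n:6][o:9][c:1]1C(F)(F)F`.

As drawn, from left to right, this step is a 1,3-dipolar cycloaddition of a nitrile oxide to an alkyne.

What does the nitrile oxide carry? Its carbon C3 bears a benzene ring, and that ring has a nitro group para to the ring carbon bound to C3. C3 is joined by a triple bond to N6, which has a positive formal charge. N6 is joined to O9, which has a negative formal charge.

What does the alkyne carry? Its triple bond is C5-C1, and its two ends differ. C5 bears a methyl ester group, attached through the carbonyl carbon. C1 bears a trifluoromethyl group. No hydrogen sits on C1, C3 or C5.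

What stands on the right? One molecule, holding every atom of the two reactants. Its new ring has five members and runs C1, C5, C3, N6, O9 and back to C1. Neither N6 nor O9 has a formal charge in this ring.

Which bonds are new, and which are gone? Two bonds form: C3-C5, between the carbon with the aryl ring and the carbon with the ester group, and O9-C1, between the oxygen and the carbon with the trifluoromethyl group. No bond breaks.

What becomes of the two triple bonds? As drawn, C3-N6 and C5-C1 are both ring bonds of the product.

One set of geometries, optimised at B3LYP-D3(BJ)/def2-SVP, serves both levels; a reaction energy is the difference between the separate, relaxed molecules of the two sides; all energies are electronic energies in the gas phase. The reaction energy of this step is -83.2 kcal/mol at M06-2X/def2-TZVP, -88.3 kcal/mol at ωB97M-V/def2-TZVP: the reaction energy shifts by -5.1 kcal/mol. Among the 231 steps counted for this class, the shift has its median at -4.8 kcal/mol; -5.4 kcal/mol to -3.9 kcal/mol holds eight of ten; among those counted, this step lies inside that span. On a further step of the class, its reaction energy at M06-2X/def2-TZVP less 4.8 kcal/mol stands for the one at ωB97M-V/def2-TZVP, give or take 0.9 kcal/mol, as far as that span reaches from the median; the margin is on the shift between the two levels alone, not on how accurate either level is. For this step the rule yields -83.2 kcal/mol less 4.8 kcal/mol, that is -88.0 kcal/mol, where ωB97M-V/def2-TZVP gives -88.3 kcal/mol; the two values lie 0.3 kcal/mol apart, inside the margin.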